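`C=C/[CH:7]=[N+:8](/C)[O-:3].C[C:4](C)=[CH:6]CC#N`

The ring where the bonds change has five reacting atoms at the saddle point, C7, N8, O3, C4 and C6, in the step `C=C/[CH:7]=[N+:8](/C)[O-:3].C[C:4](C)=[CH:6]CC#N>>C=C[C@H:7]1[N:8](C)[O:3][C:4](C)(C)[C@H:6]1CC#N`. The step drawn here, read from left to right, is a 1,3-dipolar cycloaddition of a nitrone to an alkene. Reading the left side: C7 is doubly bonded to N8 and carries a vinyl group, N8 bears a methyl group and the formal plus charge, and O3 is attached to N8 with the formal minus charge. On the alkene, C4 carries two methyl groups and C6 carries a cyanomethyl group. On the right, C7-C6 forms and O3-C4 forms, so two new bonds close the ring. C7-N8 drops to a single bond, and C6-C4 drops to a single bond as well. The vinyl group stays on C7 and the cyanomethyl group stays on C6. The transition state is exo, with cyanomethyl as the reference group.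

For my own later use, the setup: the saddle point and the minima on both sides were optimised at B3LYP-D3(BJ)/def2-SVP in gas phase, and every other level in these notes is a single point on those structures. How high is the barrier at each of those other levels? What does the reaction energy come to at each? How far does each barrier sit from the value at the level of the optimisation, and in which direction?

Energies are given in electronic energy at B3LYP-D3(BJ)/def2-SVP in the gas phase and a barrier is counted from the separated molecules, unless something else is named. The starting value to remember is a 9.5 kcal/mol barrier at B3LYP-D3(BJ)/def2-SVP in the gas phase, in electronic energy, above the separated molecules. The single points open with a 22.3 kcal/mol barrier at B3LYP/6-31G(d)//B3LYP-D3(BJ)/def2-SVP in the gas phase, in electronic energy, above the separated molecules. The sister level comes to a 9.5 kcal/mol barrier at B3LYP-D3(BJ)/6-31G(d)//B3LYP-D3(BJ)/def2-SVP in the gas phase, in electronic energy, above the separated molecules. Changing the name of the method and keeping that basis set brings a 9.9 kcal/mol barrier at M06-2X/6-31G(d)//B3LYP-D3(BJ)/def2-SVP in the gas phase, in electronic energy, above the separated molecules. With that same name and the other basis set there is a 12.5 kcal/mol barrier at M06-2X/6-311+G(d,p)//B3LYP-D3(BJ)/def2-SVP in the gas phase, in electronic energy, above the separated molecules. Closing the list is a 17.3 kcal/mol barrier at ωB97X-D/def2-TZVP//B3LYP-D3(BJ)/def2-SVP in the gas phase, in electronic energy, above the separated molecules.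

Now the reaction energies, in the same order of levels, with the two sides taken as drawn. For the reference I note a reaction energy of -23.6 kcal/mol at B3LYP-D3(BJ)/def2-SVP in the gas phase, in electronic energy, between the separate, relaxed molecules of the two sides. The single points open with a reaction energy of -13.0 kcal/mol at B3LYP/6-31G(d)//B3LYP-D3(BJ)/def2-SVP in the gas phase, in electronic energy, between the separate, relaxed molecules of the two sides. The sister level comes to a reaction energy of -24.7 kcal/mol at B3LYP-D3(BJ)/6-31G(d)//B3LYP-D3(BJ)/def2-SVP in the gas phase, in electronic energy, between the separate, relaxed molecules of the two sides. Next on my list is a reaction energy of -35.7 kcal/mol at M06-2X/6-31G(d)//B3LYP-D3(BJ)/def2-SVP in the gas phase, in electronic energy, between the separate, relaxed molecules of the two sides. Keeping that name, the other basis set has a reaction energy of -30.8 kcal/mol at M06-2X/6-311+G(d,p)//B3LYP-D3(BJ)/def2-SVP in the gas phase, in electronic energy, between the separate, relaxed molecules of the two sides. Closing this list is a reaction energy of -25.5 kcal/mol at ωB97X-D/def2-TZVP//B3LYP-D3(BJ)/def2-SVP in the gas phase, in electronic energy, between the separate, relaxed molecules of the two sides.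

Then the shifts of the barrier against the level of the optimisation, in the same order again. Entry by entry, in electronic energy in the gas phase, the change from B3LYP-D3(BJ)/def2-SVP to B3LYP/6-31G(d)//B3LYP-D3(BJ)/def2-SVP raises the barrier, counted from the separated molecules, by 12.8 kcal/mol. For the sister level, in electronic energy in the gas phase, the change from B3LYP-D3(BJ)/def2-SVP to B3LYP-D3(BJ)/6-31G(d)//B3LYP-D3(BJ)/def2-SVP moves the barrier, counted from the separated molecules, by 0.0 kcal/mol: the two values count as about the same. Going on to the next name, in electronic energy in the gas phase, the change from B3LYP-D3(BJ)/def2-SVP to M06-2X/6-31G(d)//B3LYP-D3(BJ)/def2-SVP moves the barrier, counted from the separated molecules, by 0.4 kcal/mol: the two values count as about the same. With the other basis set, in electronic energy in the gas phase, the change from B3LYP-D3(BJ)/def2-SVP to M06-2X/6-311+G(d,p)//B3LYP-D3(BJ)/def2-SVP raises the barrier, counted from the separated molecules, by 3.0 kcal/mol. To close these notes, in electronic energy in the gas phase, the change from B3LYP-D3(BJ)/def2-SVP to ωB97X-D/def2-TZVP//B3LYP-D3(BJ)/def2-SVP raises the barrier, counted from the separated molecules, by 7.8 kcal/mol.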